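`N#CC[C:4](CC#N)=[C:7]=O.C[C:1]#[CH:6]>>C[C:1]1=[CH:6][C:4](CC#N)(CC#N)[C:7]1=O`

`O=[C:7]=[C:4](Br)Br.C[C:1]#[CH:6]>>C[C:1]1=[CH:6][C:4](Br)(Br)[C:7]1=O`

One class holds both reactions shown: taken from left to right as drawn, either one is a [2+2] cycloaddition of a ketene with an alkyne to a cyclobutenone.

In both the cyanomethyl member and the bromo member, the left-hand side holds the same alkyne, with a methyl group on C1 and a hydrogen on C6, and a ketene whose oxygen stands on C7. The right-hand side of each is one molecule, a four-membered ring of C1, C6, C4 and C7, with the ring double bond between C1 and C6 and the carbonyl oxygen on C7. Two bonds form between the partners: C4-C6 and C7-C1. On the way from left to right as drawn, C4-C7 drops to a single bond, and the triple bond C1-C6 is replaced by a double bond. The one change between the members lies on C4: the cyanomethyl member carries two cyanomethyl groups there, and the bromo member carries two bromine atoms. This position is on an atom whose bonds change, on both sides of each reaction. On the right-hand side C4 is a ring carbon bonded to C6 and C7. Each cyanomethyl group is attached to C4 through its methylene carbon, and its cyano group stands on that carbon, one atom away from C4.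

One definition serves both members: right-hand side less left-hand side, taken between the separate, relaxed molecules of the two sides; structures are not part of the comparison: reactants and products are the gas-phase ones in both media; only the medium changes; the reaction energies stay electronic and at B3LYP-D3(BJ)/def2-SVP; a difference of 1.0 kcal/mol or less is too close to call; above that, the lower reaction energy is the more negative or less positive one.

Taken in the gas phase, the reaction energy is -48.0 kcal/mol in the cyanomethyl member's case and -54.4 kcal/mol in the bromo member's: the bromo member is lower in reaction energy by 6.4 kcal/mol.

In a conductor-like polarizable continuum model of toluene, -47.3 kcal/mol is computed as the reaction energy of the cyanomethyl member, -55.0 kcal/mol as that of the bromo member; the two differ by 7.7 kcal/mol, with the bromo member the lower.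

Run the bromo member's reaction forwards and the cyanomethyl member's backwards, on paper: the energy of that exchange is the bromo member's reaction energy less the cyanomethyl member's.

The cyanomethyl member's reaction energy shifts by +0.7 kcal/mol between the gas phase and the conductor-like model of toluene; the bromo member's shifts by -0.6 kcal/mol; the difference reads -6.4 kcal/mol in the gas phase and -7.7 kcal/mol in the conductor-like model of toluene and so changes by 1.3 kcal/mol.

For 63 pairs from 55 reactions of the class, 0.3 kcal/mol is the median size of a difference's change, 0.5 kcal/mol that of a reaction energy's shift; in eight pairs out of ten the change is 0.9 kcal/mol or less; a lower member can be named in the gas phase in 57 pairs: in the conductor-like model of toluene the same member is lower in 54, the other in none, and the call is too close in 3; this pair is part of that count.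

On a further pair from this class, estimate the difference in the conductor-like model of toluene by the one in the gas phase; eight times out of ten the two lie within 0.9 kcal/mol; of the 57 ranked pairs the ranking survives in 54; single reaction energies are shifted more, but less than twice as much: 0.5 kcal/mol against 0.3 kcal/mol in the median; agreement between the two settings is counted; the accuracy of the continuum model is a separate matter.

This pair's own difference changes by 1.3 kcal/mol between the two settings, outside the rule's 0.9 kcal/mol; in the gas phase as in the conductor-like model of toluene, the lower reaction energy belongs to the bromo member.

How often such an estimate holds was counted on some computed cases of the class; for further cases it may hold less often.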